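Study notes on one step: `Clc1cccc([C:9]#[CH:7])c1.C1CO[BH:2]O1>>Clc1cccc([C:9](=[CH2:7])[B:2]2OCCO2)c1`. Partner A is `[CH:7]#[C:9]c1cccc(Cl)c1`, which bears C7 and C9, and partner B is `[BH:2]1OCCO1`, which bears B2 and H2. Starting from the frontier orbitals, partner A has the HOMO of partner A at -6.7 eV at B3LYP-D3(BJ)/def2-SVP and the LUMO of partner A at -1.4 eV at B3LYP-D3(BJ)/def2-SVP. Partner B has the HOMO of partner B at -7.8 eV at B3LYP-D3(BJ)/def2-SVP and the LUMO of partner B at 0.8 eV at B3LYP-D3(BJ)/def2-SVP. Which pairing of a filled orbital with an empty one lies closer? The gap from the HOMO of partner B to the LUMO of partner A at B3LYP-D3(BJ)/def2-SVP, 6.4 eV, is smaller than the gap from the HOMO of partner A to the LUMO of partner B at B3LYP-D3(BJ)/def2-SVP, 7.6 eV. Keep that in mind for the question of charge.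

The step drawn here, read from left to right, is a hydroboration of an alkyne by a free monomeric borane, boron and hydrogen adding to one side over four centres.

Now the drawing. C9 is the inner alkyne carbon and carries the chlorinated benzene ring, with the chlorine meta to the alkyne. C7 is the terminal carbon and carries its own hydrogen. B2 is bonded to two ring oxygens and to H2. Two bonds form, C9-B2 and C7-H2, and one breaks, B2-H2. C9-C7 is drawn triple on the left and double on the right. In the product, B2 stands on the carbon that carries the ring, and C7 holds two hydrogens. The chlorine, the ring carbons and the oxygens of partner B keep their bonds.

Open questions for myself: how long are the three bonds at the saddle point, which new bond has come further, and which partner hands charge to the other?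

By bond order is meant the Wiberg bond order in the IAO basis, by charge the IAO charge, at B3LYP-D3(BJ)/def2-SVP. The optimised saddle point has a single imaginary frequency of 678i cm-1 and C9-B2 at 1.78 Å and C7-H2 at 1.64 Å and B2-H2 at 1.28 Å at the transition state. The ends of the path give the scale: B2-H2 at 1.20 Å at the reactant end of the path, then C9-B2 at 1.56 Å at the product end of the path and C7-H2 at 1.09 Å. In bond order, the saddle point has C9-B2 with a bond order of 0.50 at the transition state and C7-H2 with a bond order of 0.20. Alongside them stand B2-H2 with a bond order of 0.62 and C9-C7 with a bond order of 2.14. As a share of the whole change, C9-B2 stands at 51% of its change in bond order, and C7-H2 stands at 21% of its change in bond order. At the transition state, C9-B2 is further along than C7-H2. For the bond that breaks, B2-H2 stands at 35% of its change in bond order at the transition state.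

Where does the saddle point lie between the two ends? The three forming and breaking bonds have made 36% of their change in bond order on average, and this is an early transition state. The path has a single stage.

What moves in the imaginary mode? C7-H2 makes up 80% of the stretching of the three forming and breaking bonds in the imaginary mode.

Back to charge: which way does it go? Partner A has given up 0.16 e of charge at the transition state, and partner B has taken up 0.16 e of charge at the transition state.

How high is the climb, and where does the step end? For the energies, here the level is ωB97M-V/def2-TZVP//B3LYP-D3(BJ)/def2-SVP in the gas phase, energies are told in free energy (low modes after Grimme, 1 atm) and a barrier is measured from the complex of the two partners, save where something else is named. The calculation puts the step at a barrier of 40.1 kcal/mol in free energy (low modes after Grimme, 1 atm) above the complex of the two partners at ωB97M-V/def2-TZVP//B3LYP-D3(BJ)/def2-SVP in the gas phase. The path closes with a reaction energy of -39.3 kcal/mol in free energy (low modes after Grimme, 1 atm) between the minima at the two ends of the path at ωB97M-V/def2-TZVP//B3LYP-D3(BJ)/def2-SVP in the gas phase.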